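`Fc1c(F)c(F)c(C[C:9]#[CH:5])c(F)c1F.Cl[B:6](Cl)[Cl:4]>>Fc1c(F)c(F)c(C/[C:9](=[CH:5]/[Cl:4])[B:6](Cl)Cl)c(F)c1F`

`O=[N+]([O-])c1ccc(C[C:9]#[CH:5])cc1.Cl[B:6](Cl)[Cl:4]>>O=[N+]([O-])c1ccc(C/[C:9](=[CH:5]/[Cl:4])[B:6](Cl)Cl)cc1`

Read from left to right, both reactions drawn here are of one class: each is a haloboration of an alkyne, boron and the halogen adding to one side over four centres.

The pentafluorophenyl member and the 4-nitrophenyl member share one reagent, boron trichloride, and one reacting unit, a terminal alkyne whose triple bond joins C9 to the terminal carbon C5, which carries hydrogen. In both, C9 also bears a methylene carbon, and that methylene carbon bears an aryl ring. The bond changes are the same in the two members: the C9-B6 bond forms, the C5-Cl4 bond forms, and the B6-Cl4 bond breaks. C9-C5 is drawn as a triple bond in the alkyne and as a double bond in the product. The aryl ring is what differs. In the pentafluorophenyl member the ring carries five fluorine atoms, one at every position open to a substituent. In the 4-nitrophenyl member it carries a single nitro group, at the position opposite the methylene carbon, and four hydrogen atoms. The ring stands on the methylene carbon, which is next to C9, so the changed group sits further off, and no ring atom is among the reacting atoms. Each product is an alkene: C9 holds the methylene carbon and B6, which keeps its two remaining chlorine atoms, and C5 holds hydrogen and Cl4. Cl4 and B6 are drawn on the same side of the double bond.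

All barriers here are electronic energies in the gas phase; which barrier is the lower is said only for gaps over 1.0 kcal/mol; a barrier means, for both members, the height above the separated molecules; the geometries come from B3LYP-D3(BJ)/def2-SVP for both levels.

At B3LYP-D3(BJ)/def2-SVP the barrier is 12.5 kcal/mol for the pentafluorophenyl member and 14.2 kcal/mol for the 4-nitrophenyl member; between the two lies a gap of 1.7 kcal/mol, the pentafluorophenyl member being the lower.

At B3LYP-D3(BJ)/def2-TZVP the calculation gives 17.8 kcal/mol for the pentafluorophenyl member and 19.0 kcal/mol for the 4-nitrophenyl member; the gap is 1.2 kcal/mol, and the lower barrier is the pentafluorophenyl member's.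

Set against B3LYP-D3(BJ)/def2-SVP, B3LYP-D3(BJ)/def2-TZVP moves the pentafluorophenyl member's barrier by +5.3 kcal/mol and the 4-nitrophenyl member's by +4.8 kcal/mol; the 4-nitrophenyl member's barrier less the pentafluorophenyl member's makes a gap of +1.7 kcal/mol before the change and of +1.2 kcal/mol after, a move of 0.5 kcal/mol.

Among 52 counted pairs that 61 reactions of the class form, 4.3 kcal/mol is the median size of a barrier's move and 0.5 kcal/mol that of a gap's; eight of ten gaps move by 0.9 kcal/mol or less; the order that is called at B3LYP-D3(BJ)/def2-SVP, in 36 pairs, stands at B3LYP-D3(BJ)/def2-TZVP in 32, is turned round in none and is too close to call in 4; this pair is among those counted.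

For a further pair of this class, take the gap at B3LYP-D3(BJ)/def2-SVP as the estimate of the gap at B3LYP-D3(BJ)/def2-TZVP, usually to within 0.9 kcal/mol; a single barrier is another matter: its median move, 4.3 kcal/mol, is at least twice the gap's, 0.5 kcal/mol; these numbers leave aside how near either level comes to the truth.

Here the gap moves by 0.5 kcal/mol, which is within the allowance of 0.9 kcal/mol; and the order stands: the lower barrier is the pentafluorophenyl member's at B3LYP-D3(BJ)/def2-SVP and at B3LYP-D3(BJ)/def2-TZVP.

How often such an estimate holds was counted on some computed cases of the class; for further cases it may hold less often.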